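On seeing the structures, the forecaster thought of the pyridone as a bridge between two sites of the substrate. The step as drawn is `C1[NH+:6]([C@@](OCC(F)(F)F)([O-:7])C2=CN(c3ccccc3)C=C(C(=O)O)[C@H]2c2ccccc2)CCC1.[c:8]1(=[O:5])cccc[nH:4]1>>c1ccccc1N1C=C(C(=O)O)[C@H](C([C@](OCC(F)(F)F)([OH:7])[N:6]2CCCC2)=C1)c1ccccc1.c1[n:4][c:8](ccc1)[OH:5]`. What happens here is a proton relay via 2-pyridone that turns a zwitterionic tetrahedral adduct into the neutral one. In the substrate, one carbon bears O7, the oxygen of the trifluoroethoxy group and N6. O7 carries a formal negative charge, while N6 carries a formal positive charge and H6. The pyrrolidine ring around that nitrogen has five members. The pyridone carries H4 on N4, and its O5 is doubly bonded to C8. Two bonds form, O7-H4 and H6-O5, and two break, N6-H6 and N4-H4. In the products, O7 holds the former H4 and O5 holds the former H6, and O5-C8 drops to a single bond.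

The forecaster pictured N4-H4 donating to O7 while O5 accepted H6 from N6. It reasoned that short, strong contacts between the partners would leave both protons partly activated in the reactants. The forecaster concluded that the main cost should be compressing the cyclic array of the two partners. The two pairs of heavy atoms would have to approach each other, and the pyrrolidine and the oxide should reorganise slightly. That cost was the whole basis of the forecaster's barrier. The forecaster judged the oxide to be the strongest base present and the pyridone nitrogen-hydrogen bond to be fairly acidic. It expected H4 to lead, with N4-H4 well stretched and H4 closer to O7 than to N4. The forecaster pictured the pyridone as pyridonate-like at the saddle point. It reasoned that H6 should move only once O5 had gained anionic character. Even so, N6-H6 was expected to be clearly elongated.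

The neural network potential OrbMol v2 supplied both geometries and energies. Gas-phase electronic energy is meant, measured from the minimum at the start of the path; at the start of the path the molecules form one complex. The computation yields a barrier of 5.8 kcal/mol. The blind forecast of 3.5 kcal/mol for the barrier came out 2.3 kcal/mol too low. The energy balance of the step is a reaction energy of -0.5 kcal/mol, between the two end minima, with the products still together as one complex. The barrier counts from one conformer and arrangement of the partners, and a lower one is not ruled out.

The new bonds come next, each between a proton and an oxygen. H6-O5 at the transition state, 1.40 Å, is longer than O7-H4, 1.12 Å. In the product picture the two show an O7-H4 separation of 1.00 Å at the end of the path and H6-O5 measuring 1.00 Å at the path's end. The Wiberg bond orders were taken from GFN2-xTB. The saddle point has a bond order of 0.54 for O7-H4 in the transition structure and a bond order of 0.26 for H6-O5. For the two bonds that break, the same picture has a bond order of 0.62 for N6-H6 and a bond order of 0.32 for N4-H4. The carbon-oxygen link of the pyridone shows a bond order of 1.35 for O5-C8.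

The lengths of the breaking bonds remain. The pyridone in the reactants has an N4-H4 separation of 1.05 Å at the reactant end, and the saddle point has N4-H4 measuring 1.38 Å in the transition structure. The guess of 1.40 Å for N4-H4 lay 0.02 Å too long. The substrate in the reactants has an N6-H6 distance of 1.05 Å at the reactant end, and the saddle point has N6-H6 measuring 1.14 Å at the transition state. The guess of 1.22 Å for N6-H6 came out 0.08 Å too long. The potential approximates ωB97M-V in def2-TZVPD. A shift fitted to DFT on similar steps lowered the energy of the saddle point by three tenths of a kcal/mol. Zero-point energy is missing from the electronic energies, while a hydrogen moves in this step.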